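Which bonds have to be made here, and which broken? You read that off the reaction as drawn: `Cl/[CH:1]=[CH:2]/[CH:3]=[CH2:8].N#C[C:6]#[C:9]C#N>>N#C[C:6]1=[C:9](C#N)[C@H:1](Cl)[CH:2]=[CH:3][CH2:8]1`. The step drawn here, read from left to right, is a Diels-Alder reaction with an alkyne as the dienophile.

Take the left-hand side. The diene, `[CH2:8]=[CH:3]/[CH:2]=[CH:1]/Cl`, is a chain of four carbons running C1, C2, C3, C8, with double bonds at C1-C2 and C3-C8, joined through the single bond C2-C3. What sits at its two ends? C1 carries one chlorine and one hydrogen, and C8 is a plain methylene end. The chlorine and the vinyl arm are drawn trans across C1-C2. The alkyne, `N#C[C:6]#[C:9]C#N`, is dicyanoacetylene: a triple bond C6-C9 with one cyano group on C6 and one on C9, and neither of these two carbons carries a hydrogen.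

Now go through the bonds one at a time. Two new bonds form: C8-C6 at the methylene end of the diene, and C1-C9 at its chlorine-bearing end. And what is broken? You will find no bond lost outright; four existing bonds change their order. C3-C8 drops to a single bond, and so does C1-C2. C2-C3 rises to a double bond. C6-C9, a triple bond in the alkyne, is drawn as a double bond in the product. At the saddle point, the reacting atoms form a ring of six atoms.

What do you have at the end? A new six-membered carbon ring with two double bonds, in which C1 bears chlorine and hydrogen, drawn with a defined configuration, C8 is a ring methylene, and C6 and C9 each bear a cyano group.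

Gas phase, electronic energies, barriers from the separated molecules; the geometries come from B3LYP-D3(BJ)/def2-SVP. -9.3 kcal/mol: by so much this step's barrier moves from B3LYP/def2-SVP, 20.8 kcal/mol, to B3LYP-D3(BJ)/def2-SVP, 11.5 kcal/mol. Eight of ten of the 78 steps of its class computed alike show a move between -9.8 kcal/mol and -7.3 kcal/mol, with a median of -8.5 kcal/mol: this step lies inside that span. What to allow for on a next step of this class computed alike: 1.3 kcal/mol around the barrier at B3LYP/def2-SVP with the class's median added, as in eight of ten or more of these steps. This step's own sum, 12.3 kcal/mol, misses its barrier at B3LYP-D3(BJ)/def2-SVP by 0.8 kcal/mol: within the allowance.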